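Which bonds have to be made and broken in `C[Si](C)(C)C[C:4]1=[CH:2][CH2:5][N:1]=[N:9][C@@H:7]1C>>C[Si](C)(C)C/[C:4](=[CH:7]\C)[CH:2]=[CH2:5].[N:9]#[N:1]`?

The step drawn here, read from left to right, is a retro-Diels-Alder loss of dinitrogen from a 3,6-dihydropyridazine to a diene.

C7-N9 and C5-N1 are the two bonds that break. No bond forms between atoms that stand apart on the left side.

What becomes of the bonds that remain? C7-C4 rises to a double bond, and C2-C5 rises to a double bond as well. C4-C2 drops to a single bond. N1-N9 rises to a triple bond.

What is each molecule? The left side is one molecule with a six-membered ring. Its ring runs through C4, C2, C5, N1, N9 and C7, with a double bond between C4 and C2 and another between N1 and N9. The right side holds two molecules: dinitrogen, made of N1 and N9, and an open-chain diene, whose two double bonds are joined through C4-C2.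

What sits at the reacting atoms? C7 carries a methyl group and one hydrogen, and it is a stereocentre on the left side. On the right side C7 is a doubly bonded carbon. C4 carries a trimethylsilylmethyl group. C5 carries two hydrogens on both sides and becomes the methylene end of the diene, and C2 carries one hydrogen.

The comparison is of electronic energies in the gas phase; by reaction energy is meant the difference between the separate, relaxed molecules of the two sides; only the level of the energy changes: the geometries are those of B3LYP-D3(BJ)/def2-SVP.

The reaction energy of this step is -31.0 kcal/mol at B3LYP-D3(BJ)/def2-SVP, -35.7 kcal/mol at ωB97M-V/def2-TZVP; the shift is -4.7 kcal/mol.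

Over 345 counted steps of this class, the median shift is -5.0 kcal/mol, with eight of ten between -6.5 kcal/mol and -3.4 kcal/mol; this step is among those counted and lies inside that span.

As to a further step of the class, its reaction energy at B3LYP-D3(BJ)/def2-SVP less 5.0 kcal/mol stands for the one at ωB97M-V/def2-TZVP, with a margin of 1.6 kcal/mol, that span's farthest reach from its median; the margin tells how well the one level can stand in for the other in this class, not how accurate either is.

For this step the rule yields -31.0 kcal/mol less 5.0 kcal/mol, that is -36.0 kcal/mol, against -35.7 kcal/mol at ωB97M-V/def2-TZVP, 0.3 kcal/mol away, inside the margin.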